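Which bonds does the step `F[C:6](=[CH2:4])[CH:9]=[O:8].C1C[CH:5]=[CH:1]1>>F[C:6]1=[CH:9][O:8][C@@H:5]2CC[C@@H:1]2[CH2:4]1` make and break, and what margin does its class call for on a further step?

The step drawn here, read from left to right, is a hetero-Diels-Alder reaction of a heterodiene with an alkene.

C4-C1 and O8-C5 are the two bonds to be made. Each of C4-C6, C9-O8 and C1-C5 drops to a single bond, and C6-C9 rises to a double bond. On the left stand an unsaturated aldehyde and cyclobutene. In the aldehyde, C4 is a methylene end, C6 carries the fluorine, and C9 is the carbonyl carbon, bearing one hydrogen, with O8 as its oxygen. In cyclobutene, C1 and C5 each carry one hydrogen, and each is bonded to one of the ring's two methylene carbons. On the right stands a single bicyclic molecule: a six-membered ring of C4, C6, C9, O8, C5 and C1, fused along C1-C5 to a four-membered ring.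

By reaction energy is meant the difference between the separate, relaxed molecules of the two sides; all energies are electronic energies in the gas phase; only the level of the energy changes: the geometries are those of B3LYP-D3(BJ)/def2-SVP. The reaction energy of this step is -35.8 kcal/mol at B3LYP-D3(BJ)/def2-SVP, -29.4 kcal/mol at B3LYP-D3(BJ)/def2-TZVP: the reaction energy shifts by +6.4 kcal/mol. Over 174 counted steps of this class, the shift has its median at +7.1 kcal/mol; +6.6 kcal/mol to +7.9 kcal/mol holds eight of ten; this step is among those counted and lies under that span. As to a further step of the class, add 7.1 kcal/mol to its reaction energy at B3LYP-D3(BJ)/def2-SVP to estimate the one at B3LYP-D3(BJ)/def2-TZVP, allowing 0.8 kcal/mol, as far as that span reaches from the median; such a margin covers the move from one level to the other and says nothing of the error left at the second. This step by the rule: -35.8 kcal/mol plus 7.1 kcal/mol comes to -28.7 kcal/mol, where B3LYP-D3(BJ)/def2-TZVP gives -29.4 kcal/mol, a gap of 0.7 kcal/mol, inside the margin; since the margin is the span's longer side, a step beyond the end nearer the median can still lie inside it.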